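What could be seen before any number existed? Two drawn molecules, the product, and the list of bonds that change; no energy, no length, no bond order. To name the two: partner A is `C[C:10](=[O:5])[CH:8]=[C:3]=[O:2]`, which bears O2, C3, O5, C8 and C10, and partner B is `[CH:7]#[C:9]CC`, which bears C7 and C9. The labelled reaction is `C[C:10](=[O:5])[CH:8]=[C:3]=[O:2].CC[C:9]#[CH:7]>>CC[c:9]1[o:5][c:10](C)[cH:8][c:3](=[O:2])[cH:7]1`. In partner A the chain runs from O5 through C10 and C8 to C3, and C3 also carries O2. In partner B the carbon C9 bears the ethyl group and C7 bears a hydrogen. The bonds O5-C9 and C3-C7 are new bonds. With them a six-membered ring is made, in which O2 stays outside as a carbonyl oxygen, as the product `CCc1cc(=O)cc(C)o1` shows.

What did the forecaster make of this? The forecaster reasoned that C3 would carry positive character and would be a very good electrophile. It reasoned that C7 should be the more nucleophilic end of the alkyne and should attack C3 first. The forecaster thought that O5 would be a weaker nucleophilic partner, and it thought that the bond to the ethyl-bearing C9 should lag. One would therefore expect a C3-C7 contact already fairly advanced and an O5-C9 contact still long. On the energy, the forecaster argued that an alkyne without activation should keep the barrier from being low, while the electrophilic ketene carbon should keep it below that of an ordinary all-carbon cycloaddition. The forecaster judged that one bond would be partly made and the other scarcely started, so that the transition state should sit midway and count as central.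

Which of these items has to be known before the others? The geometry of the saddle point, bond by bond. What separates C3 and C7 there? The optimised structure has a C3-C7 distance of 2.02 Å at the transition state, and the same bond ends with a C3-C7 distance of 1.47 Å at the product end of the path. On this carbon-carbon contact, the blind forecast of 2.02 Å for C3-C7 at the transition state was exactly right, which counts as a hit. And how wide is the gap between O5 and C9? The same saddle point shows an O5-C9 distance of 2.31 Å; in the ring the calculation finds an O5-C9 distance of 1.36 Å at the product end of the path. The blind forecast of 2.60 Å for O5-C9 at the transition state was 0.29 Å too long.

A distance alone does not say how much bonding is present, and a second measure is needed. A word on its meaning: by bond order is meant the Wiberg bond order in the IAO basis, by charge the IAO charge. For the two contacts, the bond order of O5-C9 at the transition state, 0.13, is smaller than that of C3-C7, 0.37. How does that look as a share of the whole change? In that measure C3-C7 has made 34% of its change in bond order at the transition state, and O5-C9 has made 12% of its change in bond order. The sequence along the whole route is a separate question, and here along the path C3-C7 changes before O5-C9; as to the number of stages, the path has a single stage. Does charge pass between the two molecules on the way? In the computed structure partner B has given up 0.20 e of charge at the transition state. For both contacts at once, on average the two forming bonds stand at 23% of their change in bond order at the transition state. As to where the saddle point lies on the route, the blind forecast that the transition state would be central does not hold: the saddle point is early.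

What remains is the height of the climb, and a height means nothing until its convention is fixed: barriers are counted from the complex of the two partners; unless something else is named they are given in electronic energy, in the gas phase, at B3LYP-D3(BJ)/def2-SVP. How do the two ends of the route compare? The ring closure comes with a reaction energy in electronic energy between the minima at the two ends of the path at B3LYP-D3(BJ)/def2-SVP in the gas phase that comes to -59.1 kcal/mol. And the climb itself? The saddle point stands for a barrier in electronic energy above the complex of the two partners at B3LYP-D3(BJ)/def2-SVP in the gas phase that comes to 17.8 kcal/mol. Regarding this height, the blind forecast of 22.0 kcal/mol for the barrier in electronic energy above the complex of the two partners at B3LYP-D3(BJ)/def2-SVP in the gas phase was 4.2 kcal/mol too high.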